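Trust nothing that cannot be read off the drawing, so read the drawing first. The step as drawn is `Fc1c(F)c(F)c(-c2cc[n:7]cc2)c(F)c1F.C[C:3](=[O:8])[O:9][OH:2]>>Fc1c(F)c(F)c(-c2cc[n+:7]([O-:2])cc2)c(F)c1F.C[C:3]([OH:8])=[O:9]`. The step drawn here, read from left to right, is an oxidation of a pyridine at nitrogen to its N-oxide by a peracid.

N7 stands in a six-membered ring with five ring carbons, and the ring carbon opposite N7 carries a second six-membered ring that bears five fluorine atoms. N7 has two ring carbons as neighbours, and the fluorines stand on the other ring. In the peracid, O2 carries H2 and is bonded to O9. O9 sits on C3, and C3 also bears a methyl group and the doubly bonded O8. On the right-hand side the groups have moved: O2 stands on N7, with a negative formal charge on O2 and a positive one on N7, and the former H2 stands on O8. C3 keeps its methyl group. Two bonds form, N7-O2 and H2-O8. Two bonds break, O2-H2 and O2-O9. O9-C3 rises to a double bond and C3-O8 drops to a single bond. So O2 parts from both of its neighbours in the peracid, O9 and H2, and ends on N7. H2 passes from O2 to O8, two oxygens of the same molecule.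

How these changes are timed, and what they cost, stays open in the drawing. Any figure needs its terms stated. For the energies, unless something else is named, an energy here is an electronic energy at B3LYP-D3(BJ)/def2-SVP in the gas phase, and a barrier is counted from the complex of the two partners. For the bonds, the bond orders are of Wiberg's kind, in the IAO basis.

Where does the transition state lie? 47% of the stretch of the path in which the bonds change lies before the transition state. How far have the four bonds come there? The four forming and breaking bonds have made 30% of their change in bond order at the transition state, on average: by that measure (under 40% early, over 60% late) it is early; where it lies on the way, in per cent of the stretch, is another measure. How high is it? In the calculation, the climb to it is a barrier of 26.6 kcal/mol at B3LYP-D3(BJ)/def2-SVP in the gas phase, in electronic energy, above the complex of the two partners. Beside that stands a barrier of 32.2 kcal/mol at ωB97M-V/def2-TZVP//B3LYP-D3(BJ)/def2-SVP in the gas phase, in electronic energy, above the complex of the two partners.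

What do O2-O9 and N7-O2 measure on the descent? 52% into the stretch of the path in which the bonds change, the electronic energy at B3LYP-D3(BJ)/def2-SVP in the gas phase stands at 26.4 kcal/mol above the complex of the two partners; N7-O2 is 1.76 Å long (bond order 0.56), H2-O8 is 1.55 Å long (0.20), O2-H2 is 1.03 Å long (0.67), O2-O9 is 1.94 Å long (0.39).

The path runs in one stage. Do O2-O9 and H2-O8 change together or one after the other? Along the path O2-O9 changes before H2-O8. At which share of the stretch does each pass the midpoint of its change? O2-O9 has made half of its change by 42% of the stretch of the path in which the bonds change, and H2-O8 has made half of its change by 81% of that stretch. And N7-O2 against O2-H2? Along the path O2-H2 lags behind N7-O2.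

Which oxygen holds H2, O2 or O8, at the next look? 98% into the stretch of the path in which the bonds change, the electronic energy at B3LYP-D3(BJ)/def2-SVP in the gas phase stands at 4.8 kcal/mol below the complex of the two partners; N7-O2 is 1.39 Å long (bond order 1.13), H2-O8 is 1.04 Å long (0.65), O2-H2 is 1.51 Å long (0.20), O2-O9 is 2.28 Å long (0.03).

From the point at 98% of that stretch the energy has 24.9 kcal/mol yet to fall to the minimum at the product end of the path. The calculation finds a -29.7 kcal/mol reaction energy at B3LYP-D3(BJ)/def2-SVP in the gas phase, in electronic energy, between the minima at the two ends of the path.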